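The bonds to be made and broken can be read from `C[CH2:4]C.[H]/[N:6]=[CH:8]/[CH:1]=[C:7]=[NH:10]>>[H]/[N:10]=[C:7](/[CH:1]=[CH:8]\[NH2:6])[CH:4](C)C`: C4-C7 and N6-H4 form, and C4-H4 breaks. C4 is the central carbon of propane. It hands its hydrogen H4 to N6 at one end of the five-atom chain and attaches itself to C7, near the other end. Within that chain, N6-C8 drops to a single bond, C1-C8 rises to a double bond, and C7-C1 drops to a single bond. In the drawn product, N6 carries the former H4 beside the hydrogen it had from the start, and C4 carries its two methyl groups on C7.

At the saddle point, six of the named atoms, C4, H4, N6, C8, C1 and C7, form a ring, and N10 stands outside it. That saddle point and the minima on both sides were optimised at B3LYP-D3(BJ)/def2-SVP, and every other level discussed here is a single point on those structures. The case therefore covers one saddle point and four levels of theory. Two questions are open. How high is the barrier at the level of the geometry? And by how much does that number differ at each of the other three levels?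

Unless something else is named, an energy here is an electronic energy at B3LYP-D3(BJ)/def2-SVP in the gas phase, and a barrier is counted from the separated molecules.

Begin with B3LYP/def2-SVP, which keeps the basis set of the geometry's own level: in electronic energy in the gas phase, the change from B3LYP-D3(BJ)/def2-SVP to B3LYP/def2-SVP//B3LYP-D3(BJ)/def2-SVP raises the barrier, counted from the separated molecules, by 7.4 kcal/mol. Two levels remain, and each has another functional and another basis set. Turning to M06-2X/def2-TZVP, in electronic energy in the gas phase, the change from B3LYP-D3(BJ)/def2-SVP to M06-2X/def2-TZVP//B3LYP-D3(BJ)/def2-SVP raises the barrier, counted from the separated molecules, by 9.2 kcal/mol. For ωB97M-V/def2-TZVP, in electronic energy in the gas phase, the change from B3LYP-D3(BJ)/def2-SVP to ωB97M-V/def2-TZVP//B3LYP-D3(BJ)/def2-SVP raises the barrier, counted from the separated molecules, by 10.0 kcal/mol.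

For the barriers themselves, keeping the structures of the saddle point and of the minima on both sides as B3LYP-D3(BJ)/def2-SVP gave them, the barrier in electronic energy above the separated molecules in the gas phase is 39.5 kcal/mol at B3LYP-D3(BJ)/def2-SVP, 46.9 kcal/mol at B3LYP/def2-SVP, 48.8 kcal/mol at M06-2X/def2-TZVP and 49.5 kcal/mol at ωB97M-V/def2-TZVP.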